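Two new bonds have to be made in `C[N-:8][N+:1]#[C:3]C#N.CS(=O)(=O)[C:7]#[N:9]>>CS(=O)(=O)[c:7]1[n:8](C)[n:1][c:3](C#N)[n:9]1`: C3-N9 and N8-C7. Nothing is drawn as breaking outright. C3-N1 and N9-C7 stand as triple bonds in the partners and end up inside a ring of five atoms. That drawing is the cyano member.

Now we make one change. We take the cyano group off C3, put a 4-methylphenyl group in its place to get `C[N-:8][N+:1]#[C:3]c1ccc(C)cc1`, and keep `CS(=O)(=O)[C:7]#[N:9]` as it is. The group sits right on a reacting atom: C3 is where the new bond C3-N9 forms. C7 carries the methylsulfonyl group in both members, and N8 carries the methyl group.

What does this one swap do to the barrier? Does the new group touch only the bond at its own atom, C3-N9, or does N8-C7 at the other end of the forming ring answer too? And where does each path end?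

Let us agree on our energies: the level is ωB97M-V/def2-TZVP//B3LYP-D3(BJ)/def2-SVP in the gas phase, the energies are given in electronic energy and a barrier is counted from the complex of the two partners, unless something else is named. In the calculation, from the cyano member to the 4-methylphenyl member the barrier in electronic energy above the complex of the two partners at ωB97M-V/def2-TZVP//B3LYP-D3(BJ)/def2-SVP in the gas phase goes down by 4.5 kcal/mol, from 7.3 kcal/mol to 2.8 kcal/mol.

Now we put the two transition states side by side, and for those we need one more convention: bond orders are Wiberg bond orders in the IAO basis and charges are IAO charges, at B3LYP-D3(BJ)/def2-SVP. The transition state is early in both members.

We start at the atom that carries the group, with the bond C3-N9. The charge on C3 at the transition state of the cyano member, 0.04 e, is more negative than that at the transition state of the 4-methylphenyl member, 0.11 e. The atom across from C3 in that bond is N9, and there the charge on N9 at the transition state of the 4-methylphenyl member, -0.30 e, is more negative than that at the transition state of the cyano member, -0.24 e.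

Then we turn to the other new bond, N8-C7. As drawn, N8 bears the formal negative charge. The charge on N8 at the transition state of the 4-methylphenyl member, -0.23 e, is more negative than that at the transition state of the cyano member, -0.15 e. Two quantities go on the board side by side here. The two members are about the same in the mean share of their change in bond order that the two forming bonds have made and the charge on C7, all at the transition state.

How evenly do the two new bonds come on in each member? The synchronicity at the transition state of the 4-methylphenyl member, 0.68, is smaller than that at the transition state of the cyano member, 0.85. For the cyano member we can say it bond by bond: at the transition state of the cyano member, N8-C7 and C3-N9 are about equally far along.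

We look along the path to its end, at the ring as drawn in each product. At the end of the computed path, the reaction energy in electronic energy between the minima at the two ends of the path at ωB97M-V/def2-TZVP//B3LYP-D3(BJ)/def2-SVP in the gas phase for the 4-methylphenyl member, -92.7 kcal/mol, is lower than that for the cyano member, -90.9 kcal/mol.

Does the charge on N9 at the transition state go along with the barrier here?

In this pair the lower barrier in electronic energy above the complex of the two partners at ωB97M-V/def2-TZVP//B3LYP-D3(BJ)/def2-SVP in the gas phase goes with the more negative charge on N9 at the transition state.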